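`CC(C)C[C@H:8]([CH:2]=[CH2:1])[S:6][C:3]#[N:7]`

C8 carries an isobutyl group, the sulfur S6 of a thiocyanate group and the alkene carbon C2. C2 is double-bonded to the methylene end C1, and S6 is joined to C3, which is triple-bonded to N7. The step as drawn is `CC(C)C[C@H:8]([CH:2]=[CH2:1])[S:6][C:3]#[N:7]>>CC(C)C/[CH:8]=[CH:2]\[CH2:1][N:7]=[C:3]=[S:6]`.

What kind of step is this? As drawn, from left to right, this step is a [3,3]-sigmatropic rearrangement of an allylic cyanate or thiocyanate to an isocyanate or isothiocyanate.

Which bonds change? The new bond N7-C1 forms and S6-C8 breaks. C2-C1 drops to a single bond, C8-C2 rises to a double bond, C3-S6 rises to a double bond, and C3-N7 drops to a double bond. At the transition state the reacting atoms form a ring of six atoms.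

What would one expect from these structures alone? The forecaster pictured a transition state with considerable charge separation. The forecaster reasoned that the thiocyanate fragment should be a good leaving group. The allyl fragment should bear partial positive charge. The isobutyl group on C8 should stabilise that charge and lower the barrier somewhat. The forecaster judged that the secondary allylic centre should place the barrier at the low end of its range.

And the energy of the whole step? The forecaster expected the isothiocyanate to be the favoured end. The forecaster reasoned that the nitrogen-carbon bond formed should be stronger than the sulfur-carbon bond broken. The heteroallene should also be well stabilised. The shift of the double bond to an internal position should gain alkyl stabilisation. The cis alkene should give part of that back.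

How high is the saddle point? What follows is electronic energy at ωB97M-V/def2-TZVP on geometries from B3LYP-D3(BJ)/def2-SVP in the gas phase, with each barrier counted from the reactant at its lowest located minimum, wherever nothing else is named. The calculation gives a 27.0 kcal/mol barrier above the reactant at its lowest located minimum, in electronic energy at ωB97M-V/def2-TZVP//B3LYP-D3(BJ)/def2-SVP in the gas phase. The blind forecast of 26.0 kcal/mol for the barrier in electronic energy above the reactant at its lowest located minimum at ωB97M-V/def2-TZVP//B3LYP-D3(BJ)/def2-SVP in the gas phase was 1.0 kcal/mol too low, which counts as a hit.

What happens to that number as the kind of energy changes? Zero-point energy comes in next, with a 26.9 kcal/mol barrier above the reactant at its lowest located minimum, in electronic energy with zero-point energy at ωB97M-V/def2-TZVP//B3LYP-D3(BJ)/def2-SVP in the gas phase. The enthalpy of activation is the difference in enthalpy between the saddle point and the reactant. Its value is a 26.4 kcal/mol barrier above the reactant at its lowest located minimum, in enthalpy at ωB97M-V/def2-TZVP//B3LYP-D3(BJ)/def2-SVP in the gas phase. Free energy comes next, with a 27.9 kcal/mol barrier above the reactant at its lowest located minimum, in free energy (harmonic, 1 atm) at ωB97M-V/def2-TZVP//B3LYP-D3(BJ)/def2-SVP in the gas phase. The treatment of the low modes enters in a 27.6 kcal/mol barrier above the reactant at its lowest located minimum, in free energy (low modes after Grimme, 1 atm) at ωB97M-V/def2-TZVP//B3LYP-D3(BJ)/def2-SVP in the gas phase. The standard state then appears in a 27.9 kcal/mol barrier above the reactant at its lowest located minimum, in free energy (harmonic, 1 M) at ωB97M-V/def2-TZVP//B3LYP-D3(BJ)/def2-SVP in the gas phase and in a 27.6 kcal/mol barrier above the reactant at its lowest located minimum, in free energy (low modes after Grimme, 1 M) at ωB97M-V/def2-TZVP//B3LYP-D3(BJ)/def2-SVP in the gas phase.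

From where is the climb counted? The minimum at the reactant end of the path is a starting point of its own. It comes with a 24.2 kcal/mol barrier above the minimum at the reactant end of the path, in electronic energy at ωB97M-V/def2-TZVP//B3LYP-D3(BJ)/def2-SVP in the gas phase.

Where does the step lead? The step has a reaction energy of -13.7 kcal/mol between the minima at the two ends of the path, in electronic energy at B3LYP-D3(BJ)/def2-SVP in the gas phase. The path shows a reaction energy of -6.0 kcal/mol between the minima at the two ends of the path, in electronic energy at ωB97M-V/def2-TZVP//B3LYP-D3(BJ)/def2-SVP in the gas phase. The step also comes with a reaction energy of -3.8 kcal/mol between the reactant and the product, each at its lowest located minimum, in electronic energy at ωB97M-V/def2-TZVP//B3LYP-D3(BJ)/def2-SVP in the gas phase. The blind forecast of -6.0 kcal/mol for the reaction energy in electronic energy between the reactant and the product, each at its lowest located minimum at ωB97M-V/def2-TZVP//B3LYP-D3(BJ)/def2-SVP in the gas phase was 2.2 kcal/mol too low.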